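Student: How far does the barrier of this step depend on the level at which it is evaluated?

Tutor: Start with the structures as drawn. In `C=[C:2]([N:1]=O)/[C:9](C)=[N:7]/O`, C2 carries a terminal methylene group, the nitroso nitrogen N1 and the neighbouring carbon C9. C9 bears a methyl group and is double-bonded to N7, which carries a hydroxyl group. In `C=[C:2]=[C:9](C)[N:7](O)[N:1]=O`, N1 sits on N7 and has left C2. One bond forms, N7-N1, and one bond breaks, C2-N1. The bond C9-C2 rises to a double bond, so C2 becomes the middle carbon of an allene, and C9-N7 drops to a single bond. N7 keeps its hydroxyl group and N1 keeps its oxygen. At the saddle point the reacting atoms N1, C2, C9 and N7 form a ring of four atoms.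

The saddle point and the minima on both sides of it were optimised at B3LYP-D3(BJ)/def2-SVP in the gas phase; every other level is a single point on those structures. A word on conventions is needed here: barriers are counted from the minimum at the reactant end of the path; unless something else is named they are given in electronic energy, in the gas phase, at B3LYP-D3(BJ)/def2-SVP.

What does each of the other levels do to the barrier, and by how much? Take the level that shares the basis set to begin with: set against B3LYP-D3(BJ)/def2-SVP, B3LYP/def2-SVP//B3LYP-D3(BJ)/def2-SVP moves the barrier, counted from the minimum at the reactant end of the path, by 0.2 kcal/mol, which counts as about the same, both in electronic energy in the gas phase. Then come the two levels with the triple-zeta basis set. For one of them, set against B3LYP-D3(BJ)/def2-SVP, M06-2X/def2-TZVP//B3LYP-D3(BJ)/def2-SVP raises the barrier, counted from the minimum at the reactant end of the path, by 7.7 kcal/mol, both in electronic energy in the gas phase. For the other, set against B3LYP-D3(BJ)/def2-SVP, ωB97M-V/def2-TZVP//B3LYP-D3(BJ)/def2-SVP raises the barrier, counted from the minimum at the reactant end of the path, by 6.6 kcal/mol, both in electronic energy in the gas phase.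

How high, then, is the barrier at each level? In the same order of levels, keeping the structures of the saddle point and of the minima on both sides as B3LYP-D3(BJ)/def2-SVP gave them, the barrier in electronic energy above the minimum at the reactant end of the path in the gas phase is 45.4 kcal/mol at B3LYP-D3(BJ)/def2-SVP, 45.6 kcal/mol at B3LYP/def2-SVP, 53.0 kcal/mol at M06-2X/def2-TZVP and 51.9 kcal/mol at ωB97M-V/def2-TZVP.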